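Start from the drawing: `COC(=O)c1ccc([CH2:2][CH2:8][S@:7](C)=[O:6])cc1>>COC(=O)c1ccc([CH:2]=[CH2:8])cc1.C[S:7][OH:6]`. Take the reacting atoms one by one and note what sits on each. C2 is a methylene carbon joined straight to the benzene ring, and H2 is one of its two hydrogens. On the opposite side of that ring, para to C2, stands a methyl ester. That ester group touches none of the reacting atoms. C8 is the next carbon along the chain, a second methylene, and it carries S7. S7 is the sulfur of a sulfoxide: it bears a methyl group and the oxygen O6, and it is drawn with a defined configuration. Both carbons of the chain are unbranched, and the groups next to the reacting atoms are the benzene ring at one end and the methyl group on sulfur at the other. As drawn, from left to right, this step is a sulfoxide syn elimination.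

Now follow the atoms from left to right. H2 leaves C2 and ends up on O6, so the H2-C2 bond breaks and the H2-O6 bond forms. The C8-S7 bond breaks as well, which cuts the sulfur away from the chain. C2-C8 rises to a double bond, and S7-O6 drops to a single bond. That makes two bonds broken, one formed and one carbon-carbon bond changing its order along with the sulfur-oxygen bond, all in the same step. One molecule goes in and two come out. The carbon fragment is a styrene: C2 and C8 now make up a vinyl group on the ring, with C8 as its methylene end and the ester still para to it. C2 ends up with one hydrogen, and C8 keeps both of its own. The sulfur fragment is methanesulfenic acid, a small molecule in which S7 carries the methyl group and O6, and O6 carries the former H2. The product drawing marks no configuration at S7. The ring, the ester group and the methyl group on sulfur come through the step as drawn.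

Counted from the minimum at the reactant end of the path, the energies are electronic, at B3LYP-D3(BJ)/def2-SVP in the gas phase; how far a bond has come is measured by the share made of its change in Wiberg bond order from end to end of the path. This step's barrier is 22.8 kcal/mol and its reaction energy +0.9 kcal/mol. The saddle point has H2-O6 at 1.26 Å (bond order 0.43), H2-C2 at 1.37 Å (bond order 0.44) and C8-S7 at 2.28 Å (bond order 0.51). At the saddle point the three forming and breaking bonds have come 49% of their way on the mean; its class, 34 steps computed alike, has a median of 50%, with eight of ten from 49% to 52%: this step lies at the lower edge of that span, within a point of its end. Up to a reaction energy of +1.1 kcal/mol, their median, these steps make up the half with the lower reaction energies, with saddle points at a median of 50%; the other half at 51%: within a point of each other: in this class the two halves do not part; this step is of the half with the lower reaction energies. Three classes computed alike, in the order of their median reaction energies, each with that median and with the median of how far the bonds have come at its saddle points: 47 steps of the kind a 1,3-dipolar cycloaddition of a nitrile ylide to an alkyne: -91.4 kcal/mol, 16%; 2,118 steps of the kind a Claisen-type [3,3]-sigmatropic rearrangement of an allyl vinyl or allyl aryl ether, sulfide or amine: -16.3 kcal/mol, 44%; this step's own class, 34 steps: +1.1 kcal/mol, 50%. Eight of ten or more of the steps of this step's class keep within 2 points of its median; allow for as much on a next step of the class. The def2-SVP basis is too small for the bonds of oxidised sulfur. On the same geometries the more reliable ωB97M-V/def2-TZVP gives this step a barrier of 33.1 kcal/mol and a reaction energy of +10.1 kcal/mol. At ωB97M-V/def2-TZVP the median reaction energy for this step's class would be about +10 kcal/mol in place of +1.1 kcal/mol.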